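The step as drawn is `CC[S@@:8](=O)[O:2][CH2:6][C:3]#[C:7]c1cccc([N+](=O)[O-])c1>>CC[S:8](=O)(=[O:2])[C:7](c1cccc([N+](=O)[O-])c1)=[C:3]=[CH2:6]`. On the left, S8 carries an ethyl group and a doubly bonded oxygen, and it is joined through O2 to the methylene carbon C6. C6 stands on the alkyne carbon C3, and the other alkyne carbon, C7, bears a phenyl ring with a nitro group in the meta position.

Which bonds must change? C7-S8 forms and C6-O2 breaks. On the right, C7 holds the sulfur, the nitrophenyl ring and a double bond to C3, and O2 is a doubly bonded oxygen on S8. C3-C6 rises to a double bond, which leaves a methylene end on the new allene. As drawn, from left to right, this step is a [2,3] rearrangement of a propargyl sulfinate to an allenyl sulfone.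

Where does the geometry come from? The saddle point and the minima on both sides were optimised at B3LYP-D3(BJ)/def2-SVP in gas phase, and at the saddle point the reacting atoms form a ring of five atoms. Every other level here is a single point on those geometries.

How high is the barrier at each level, and how far does each number lie from that of the geometry's own level? Unless something else is named, an energy here is an electronic energy at B3LYP-D3(BJ)/def2-SVP in the gas phase and a barrier is counted from the minimum at the reactant end of the path. The optimised structures give a barrier that comes to 30.7 kcal/mol in electronic energy above the minimum at the reactant end of the path at B3LYP-D3(BJ)/def2-SVP in the gas phase. The first single point, on the same functional family, comes to a barrier that comes to 37.2 kcal/mol in electronic energy above the minimum at the reactant end of the path at B3LYP/def2-SVP//B3LYP-D3(BJ)/def2-SVP in the gas phase. The second, with another functional and another basis set, gives a barrier that comes to 34.0 kcal/mol in electronic energy above the minimum at the reactant end of the path at M06-2X/6-311+G(d,p)//B3LYP-D3(BJ)/def2-SVP in the gas phase.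

What separates the two ends of the path? The geometry's own level gives a 0.7 kcal/mol reaction energy in electronic energy between the minima at the two ends of the path at B3LYP-D3(BJ)/def2-SVP in the gas phase. Next comes a 7.3 kcal/mol reaction energy in electronic energy between the minima at the two ends of the path at B3LYP/def2-SVP//B3LYP-D3(BJ)/def2-SVP in the gas phase. Then comes a 2.5 kcal/mol reaction energy in electronic energy between the minima at the two ends of the path at M06-2X/6-311+G(d,p)//B3LYP-D3(BJ)/def2-SVP in the gas phase.

Now the shifts in the barrier, in the same order of levels. The dispersion term has a number of its own: at B3LYP-D3(BJ)/def2-SVP, in electronic energy, the D3(BJ) dispersion term lowers the barrier, counted from the minimum at the reactant end of the path, by 6.5 kcal/mol. For the remaining level, with B3LYP-D3(BJ)/def2-SVP as the reference, M06-2X/6-311+G(d,p)//B3LYP-D3(BJ)/def2-SVP gives a barrier, counted from the minimum at the reactant end of the path, that is 3.3 kcal/mol higher, in electronic energy in the gas phase. Outside that comparison, ωB97M-V/def2-TZVP, which benchmarks usually find more accurate, gives this step a barrier of 25.2 kcal/mol and a reaction energy of -10.8 kcal/mol on the same geometries. In electronic energy the path therefore ends below its start, not above.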